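As a synthetic chemist I start with what is drawn: `C1CO[B:9]([CH2:4][C:8]#[CH:2])O1.FC[CH:7]=[O:5]>>FC[C@H:7]([CH:2]=[C:8]=[CH2:4])[O:5][B:9]1OCCO1`. In one partner the boron atom B9 carries two ring oxygens and one carbon, the methylene carbon C4. The ring around boron has five atoms: boron, two oxygens and two carbons. Next to C4 sits C8, and C8 is tied by a triple bond to C2, the terminal carbon, which carries one hydrogen. So the boron hangs on the carbon next to the alkyne, and B9 sits three bonds from C2. The other partner is small: the carbonyl carbon C7 carries one hydrogen and a fluoromethyl group, and its oxygen is O5.

The step drawn here, read from left to right, is a propargylboration of an aldehyde, in which the far end of the triple bond takes the carbonyl carbon over a ring of six.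

Following the labels across the arrow, C2-C7 forms, B9-O5 forms and C4-B9 breaks. B9 ends up on O5, still inside its ring, and C7 ends up with four single bonds: to O5, to C2, to the fluoromethyl carbon and to its hydrogen. C8-C4 rises to a double bond, C2-C8 drops to a double bond, and O5-C7 drops to a single bond. The carbons C2, C8 and C4 therefore stand in a row joined by two double bonds, C4 finishes as a terminal methylene with no boron on it, and C7 is a new stereocentre. What I want from the calculation is where the barrier sits, how high it is, and in what sequence the bonds move.

Energies are given in electronic energy at B3LYP-D3(BJ)/def2-SVP in the gas phase and a barrier is counted from the complex of the two partners, unless something else is named. By bond order is meant the Wiberg bond order in the IAO basis.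

Take the three bonds C2-C7, B9-O5 and C4-B9: once 1% of the stretch of the path in which the bonds change lies behind, the electronic energy at B3LYP-D3(BJ)/def2-SVP in the gas phase has come to 2.9 kcal/mol above the complex of the two partners; C2-C7 measures 2.96 Å (bond order 0.02), B9-O5 measures 2.20 Å (0.16), C4-B9 measures 1.59 Å (0.91).

Where does the transition state lie on that stretch? The transition state comes at 53% of the stretch of the path in which the bonds change. How is that position to be graded? Early or late is judged here by the bond orders: on average the three forming and breaking bonds have come 37% of their way at the transition state (early under 40%, late over 60%), which makes it early; the place on the way, in per cent of the stretch, is a second measure. How high does the transition state stand? The calculation gives a barrier of 9.1 kcal/mol above the complex of the two partners, in electronic energy at B3LYP-D3(BJ)/def2-SVP in the gas phase. Beside it stands a barrier of 11.5 kcal/mol above the complex of the two partners, in electronic energy at ωB97M-V/def2-TZVP//B3LYP-D3(BJ)/def2-SVP in the gas phase.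

Which of the two new bonds has come further at the transition state, C2-C7 or B9-O5? At the transition state, B9-O5 is further along than C2-C7. Do B9-O5 and C4-B9 change together or one after the other? Along the path C4-B9 lags behind B9-O5. In numbers, B9-O5 has made half of its change by 42% of the stretch of the path in which the bonds change, and C4-B9 has made half of its change by 68% of that stretch. The path has a single stage.

Now take C2-C7, B9-O5 and C4-B9 again: once 97% of the stretch of the path in which the bonds change lies behind, the electronic energy at B3LYP-D3(BJ)/def2-SVP in the gas phase has come to 21.7 kcal/mol below the complex of the two partners; C2-C7 measures 1.54 Å (bond order 0.94), B9-O5 measures 1.37 Å (1.08), C4-B9 measures 2.39 Å (0.10).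

The path goes on beyond the point at 97% of that stretch: the energy there is still 17.1 kcal/mol above the minimum at the product end of the path. The step comes with a reaction energy that comes to -38.8 kcal/mol between the minima at the two ends of the path, in electronic energy at B3LYP-D3(BJ)/def2-SVP in the gas phase.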